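`COC[C:3]#[N+:7][S-:8].CS(=O)(=O)[C:9]#[N:1]`

Question: which atoms of the nitrile sulfide and of the cyano compound become bonded in this step, and what does the product look like?

A methoxymethyl group sits on C3 and a methylsulfonyl group on C9 in the reaction `COC[C:3]#[N+:7][S-:8].CS(=O)(=O)[C:9]#[N:1]>>COC[c:3]1[n:7][s:8][c:9](S(C)(=O)=O)[n:1]1`.

As drawn, from left to right, this step is a 1,3-dipolar cycloaddition of a nitrile sulfide to a cyano group.

On the left stand two molecules, each neutral overall. In `COC[C:3]#[N+:7][S-:8]` the chain runs from C3 through N7 to the terminal S8: C3 is triply bonded to N7, N7 carries a formal positive charge, and S8 carries a formal negative charge. The other neighbour of C3 is the methylene carbon that bears the methoxy oxygen. In `CS(=O)(=O)[C:9]#[N:1]`, methanesulfonyl cyanide, C9 is triply bonded to the terminal N1, and the other neighbour of C9 is the sulfonyl sulfur, which bears two oxygens and a methyl group. On the right stands `COC[c:3]1[n:7][s:8][c:9](S(C)(=O)=O)[n:1]1`, a neutral thiadiazole with one five-membered ring of C3, N7, S8, C9 and N1. Two bonds form: C3-N1 and S8-C9. The triple bonds C3-N7 and N1-C9 are gone, and each of these atom pairs is now joined by a ring bond. The formal charges on N7 and S8 are gone as well.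

All energies are electronic energies in the gas phase; by reaction energy is meant the difference between the separate, relaxed molecules of the two sides; the two levels differ in how the energy is computed, not in the structures: the geometries are those of B3LYP-D3(BJ)/def2-SVP. At B3LYP-D3(BJ)/def2-SVP this step's reaction energy is -62.8 kcal/mol; at ωB97M-V/def2-TZVP it is -66.7 kcal/mol: the reaction energy shifts by -3.9 kcal/mol. Within the class, over 68 counted steps, the shift has a median of -6.1 kcal/mol, eight of ten from -7.8 kcal/mol to -3.8 kcal/mol; this step is not among those counted; it lies inside that span. Given a further step of the class, take 6.1 kcal/mol off the value at B3LYP-D3(BJ)/def2-SVP, and the result estimates that step's reaction energy at ωB97M-V/def2-TZVP, give or take 2.3 kcal/mol, that span's farthest reach from its median; what the margin covers is the shift's spread among the counted steps, not the error of either level. Worked on this step, -62.8 kcal/mol less 6.1 kcal/mol makes -68.9 kcal/mol, against -66.7 kcal/mol at ωB97M-V/def2-TZVP; the difference, 2.2 kcal/mol, is inside the margin; the rule aside, 3.9 kcal/mol separates the value at B3LYP-D3(BJ)/def2-SVP from the value at ωB97M-V/def2-TZVP.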